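The structures as drawn show different groups at the four reacting carbon and nitrogen atoms. In the diazo compound `C[C:9](C)=[N+:3]=[N-:4]`, C9 bears two methyl groups; next to it stands N3 with the formal positive charge, and beyond that the terminal N4 with the formal negative charge. In the alkyne `CC(C)(C)[C:7]#[C:1]C`, C7 bears a tert-butyl group and C1 bears a methyl group. The step as drawn is `C[C:9](C)=[N+:3]=[N-:4].CC(C)(C)[C:7]#[C:1]C>>CC(C)(C)[C:7]1=[C:1](C)[N:4]=[N:3][C:9]1(C)C`.

The step drawn here, read from left to right, is a 1,3-dipolar cycloaddition of a diazo compound to an alkyne.

Two bonds form, C9-C7 and N4-C1. The first links the carbon with the two methyl groups to the carbon with the tert-butyl group; the second links the terminal nitrogen to the carbon with the methyl group. The product `C[C:1]1=[C:7](C(C)(C)C)[C:9](C)(C)[N:3]=[N:4]1` holds a ring of five atoms. In it, C9 is bonded to N3, to C7 and to its two methyl groups, and C1 is bonded to N4, to C7 and to its methyl group. C9-N3 is drawn double on the left and single on the right, C7-C1 is drawn triple on the left and double on the right, and N3 and N4 carry no formal charge in the product. What stands open is how high the path climbs and where along it the transition state comes.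

For what comes next, by bond order is meant the Wiberg bond order in the IAO basis. The setting, unless another is named: electronic energy, B3LYP-D3(BJ)/def2-SVP, the gas phase, with a barrier measured from the complex of the two partners.

The atoms to look at are C9 and C7, and N4 and C1. In the calculation, at 24% of the stretch of the path in which the bonds change, the electronic energy at B3LYP-D3(BJ)/def2-SVP in the gas phase is 20.7 kcal/mol above the complex of the two partners, with C9-C7 at 2.52 Å (bond order 0.17), N4-C1 at 2.33 Å (0.17).

Where does the transition state lie? As computed, the transition state comes at 33% of the stretch of the path in which the bonds change.

How far have the two forming bonds changed at that transition state? The two forming bonds have made 26% of their change in bond order at the transition state, on average: by that measure (under 40% early, over 60% late) it is early; where it lies on the way, in per cent of the stretch, is another measure.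

How high is the transition state? The computed climb comes out as a 21.7 kcal/mol barrier at B3LYP-D3(BJ)/def2-SVP in the gas phase, in electronic energy, above the complex of the two partners. Beside it stands a 23.4 kcal/mol barrier at ωB97M-V/def2-TZVP//B3LYP-D3(BJ)/def2-SVP in the gas phase, in electronic energy, above the complex of the two partners.

Along the path the bonds change in one stage.

Then C9-C7 and N4-C1 are the bonds to look at again. Next, at 96% of the stretch of the path in which the bonds change, the electronic energy at B3LYP-D3(BJ)/def2-SVP in the gas phase is 27.9 kcal/mol below the complex of the two partners, with C9-C7 at 1.72 Å (bond order 0.92), N4-C1 at 1.51 Å (1.01).

At 96% of that stretch the path is not yet at its end: the energy there lies 16.7 kcal/mol above the minimum at the product end of the path. For the step, the calculation gives a reaction energy of -44.6 kcal/mol at B3LYP-D3(BJ)/def2-SVP in the gas phase, in electronic energy, between the minima at the two ends of the path.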